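Start with what the forecaster could see, and what it could not. You should know that it had the structures and the bonds that change, but not one number of the calculation. Here is the step as drawn: `[CH:8]#[N+:7][NH-:4].COC(=O)O[CH:5]=[C:6](C)C>>COC(=O)O[C@@H:5]1[NH:4][N:7]=[CH:8][C:6]1(C)C`.

The step drawn here, read from left to right, is a 1,3-dipolar cycloaddition of a nitrile imine to an alkene.

Partner A is `[CH:8]#[N+:7][NH-:4]`, which bears N4, N7 and C8, and partner B is `COC(=O)O[CH:5]=[C:6](C)C`, which bears C5 and C6.

Read the labels with me. C8 and N4 are the two ends of partner A, with N7 between them. C5 and C6 are the doubly bonded carbons of partner B. C5 bears the oxygen of the carbonate group, and C6 bears two methyl groups. Two bonds form, C8-C6 and N4-C5, so a five-membered ring closes.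

What can you reason from that alone? The forecaster reasoned that the oxygen on C5 pushed electron density toward C6. It judged C8 to be the electrophilic end of the dipole and N4 the nucleophilic end. The forecaster expected the two new bonds to form unevenly. C8-C6 should be the tighter contact at the transition state, and N4-C5 should stay considerably longer.

And the barrier? The forecaster reasoned that this small dipole should react readily with a fairly electron-rich partner. It thought that the methyl groups on C6 should cost some energy, and that the carbonate group was only a moderate donor. The forecaster expected a strongly exothermic step, and it reasoned that the transition state should come early.

Now open the calculation. How close do the reacting ends come? The optimised transition state has C8-C6 at 2.26 Å at the transition state. The forecast of 2.15 Å for C8-C6 came out 0.11 Å too short, which counts as a hit.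

Across the ring, the same structure has N4-C5 at 2.43 Å. The forecast of 2.45 Å for N4-C5 came out 0.02 Å too long, which counts as a hit.

The finished ring carries C8-C6 at 1.52 Å at the product end of the path and N4-C5 at 1.43 Å. Along the path the bonds change in one stage.

Lengths are one measure of that point, and you can take a second. The charges are IAO charges and the bond orders are of Wiberg's kind, in the IAO basis, at B3LYP-D3(BJ)/def2-SVP.

How far have the new bonds come? The calculation finds a C8-C6 bond order of 0.27 at the transition state and an N4-C5 bond order of 0.22. C8-C6 has covered 28% of the way to its product bond order, and N4-C5 has covered 21% of the way to its product bond order.

And the old bonds? The same point has a C8-N7 bond order of 2.10, a C6-C5 bond order of 1.56 and an N7-N4 bond order of 1.47. The two forming bonds have made 24% of their change in bond order on average.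

The blind forecast that the transition state would be early holds: this is an early transition state.

What about the partners as whole molecules? The transition state holds a net charge of -0.02 e on partner A at the transition state and a net charge of 0.02 e on partner B at the transition state.

Now you need energies. Unless something else is named, barriers are counted from the separated molecules and given in electronic energy, in the gas phase, at ωB97M-V/def2-TZVP//B3LYP-D3(BJ)/def2-SVP.

Which orbital pair lies closer in the separate partners? The gap from the HOMO of partner A to the LUMO of partner B at B3LYP-D3(BJ)/def2-SVP, 6.7 eV, is larger than the gap from the HOMO of partner B to the LUMO of partner A at B3LYP-D3(BJ)/def2-SVP, 5.7 eV.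

What does it cost to bend the partners into shape? The electronic distortion energy of partner A at B3LYP-D3(BJ)/def2-SVP in the gas phase, 13.7 kcal/mol, is larger than that of partner B, 6.9 kcal/mol.

Against that stands an electronic interaction energy of -12.8 kcal/mol between the two distorted partners at the transition state at B3LYP-D3(BJ)/def2-SVP in the gas phase.

The 13.7 kcal/mol of electronic energy to distort partner A, the 6.9 kcal/mol of electronic energy to distort partner B and the electronic interaction energy of -12.8 kcal/mol between them add up to the barrier of 7.8 kcal/mol in electronic energy above the separated molecules at B3LYP-D3(BJ)/def2-SVP in the gas phase.

Over the whole step, the calculation arrives at a reaction energy that comes to -71.8 kcal/mol in electronic energy between the separate, relaxed molecules of the two sides at ωB97M-V/def2-TZVP//B3LYP-D3(BJ)/def2-SVP in the gas phase.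

How high is the climb, then? Your answer is a barrier that comes to 11.5 kcal/mol in electronic energy above the separated molecules at ωB97M-V/def2-TZVP//B3LYP-D3(BJ)/def2-SVP in the gas phase. The blind forecast of 11.0 kcal/mol for the barrier in electronic energy above the separated molecules at ωB97M-V/def2-TZVP//B3LYP-D3(BJ)/def2-SVP in the gas phase came out 0.5 kcal/mol too low, which counts as a hit.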